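The forecaster could see two drawn reactants, the list of bonds that change and the products; it could see no geometry of the saddle point and no energy. The reactants are the diene `C=CC=C` and the amide `CC(N)=O`, with labels `C=C[CH:2]=C` and `C[C:5](=O)[NH2:4]`. C2 is an inner carbon of the diene and carries H2. C5 is the carbonyl carbon of the amide and carries N4. Between reactants and products, C5-C2 forms and N4-H2 forms, while C2-H2 breaks and C5-N4 breaks. The products are the dienone `C=C[C:2](=C)[C:5](C)=O` and ammonia, `[NH3:4]`. The reacting atoms C2, H2, N4 and C5 make a ring of four atoms at the transition state.

The forecaster reasoned that two things would make this exchange costly. It thought that the amide bond has extra strength from the nitrogen lone pair sharing with the carbonyl group, and that this would have to be given up when nitrogen turns pyramidal to take H2. It also judged the vinylic bond C2-H2 to be strong and hardly acidic. Some relief was expected from the pi electrons at C2 attacking C5, with positive charge that the forecaster mistakenly thought would spread over the neighbouring vinyl group; such an attack would put the charge on the adjacent terminal carbon, cut off from that group by a saturated C2. From these points the forecaster concluded that the barrier would be very high, toward the low side of its range for such exchanges. For the hydrogen, the forecaster argued that nitrogen should become a good base once cut off from the carbonyl group, and that the products should lie above the reactants. It therefore expected H2 to sit between C2 and N4, closer to nitrogen, with both bonds stretched beyond normal lengths. The forecaster thought that the heavy-atom bonds would be substantially exchanged too, so it expected a late transition state.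

The RGD1 data set gives the saddle point and the energies: electronic energies at B3LYP-D3/TZVP in the gas phase, each side as the set optimised it, each molecule on its own. Ours, on the set's geometries, are the bond orders (Wiberg, IAO basis) and the IAO charges, at B3LYP-D3(BJ)/def2-SVP. The set assigned the saddle point to this reaction with a trained classifier, and it reports no path followed from it at a DFT level.

Take the hydrogen at the saddle point. The optimised structure has N4-H2 at 1.15 Å at the transition state. The forecast of 1.25 Å for N4-H2 was 0.10 Å too long, which counts as a hit. On the carbon side of H2 the geometry shows C2-H2 at 1.61 Å. For this bond, the forecast of 1.45 Å for C2-H2 was 0.16 Å too short. The two heavy-atom bonds of the ring come out as C5-C2 at 2.27 Å and C5-N4 at 1.61 Å.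

Now the energies. Ammonia and the dienone stand at a 13.3 kcal/mol reaction energy. The way back has a 61.2 kcal/mol reverse barrier above the separate products. In the forward direction the calculation finds a barrier of 74.5 kcal/mol above the separate reactants. The blind forecast of 76.0 kcal/mol for the barrier was 1.5 kcal/mol too high, which counts as a hit.

How far has each bond come? For the bonds to hydrogen, C2-H2 has made 74% of its change in bond order at the transition state, and N4-H2 has made 61% of its change in bond order. For the bonds at C5, C5-C2 has made 30% of its change in bond order, and C5-N4 has made 39% of its change in bond order. At the transition state, C2-H2 is further along than C5-C2, and N4-H2 is further along than C5-N4 at the transition state. Over the whole ring, the four forming and breaking bonds have made 51% of their change in bond order on average at the transition state. As to where the saddle point lies, the blind forecast that the transition state would be late does not hold: the saddle point is central.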